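A methyl group and a pyridine ring stand beside the reacting atoms in `C[C@@H:5]1[S:2][CH:8]=[C:6]1c1ccncc1>>C/[CH:5]=[C:6](\c1ccncc1)[CH:8]=[S:2]`. The step drawn here, read from left to right, is a four-electron ring opening of a 2H-thiete. The reactant is a four-membered ring of one sulfur and three carbons. C5 is the saturated ring carbon: it bears the methyl group and one hydrogen, is bonded to S2 and C6, and is a stereocentre as drawn. C6 carries the pyridine ring, attached through the ring carbon opposite the nitrogen, and is doubly bonded to C8, which bears one hydrogen and is bonded to S2. The product is an open chain, a thioaldehyde with a carbon-carbon double bond next to its thiocarbonyl group. S2-C5 breaks, and no bond forms between atoms that are unbonded in the reactant. S2-C8 rises to a double bond, leaving S2 as the terminal atom of the chain. C6-C5 rises to a double bond, and C8-C6 drops to a single bond. In the product, C5 bears the methyl group and one hydrogen at one end of the new double bond, and C6 bears the pyridine ring and C8 at the other. The drawing places the methyl group cis to the pyridine ring. The energies are electronic, in the gas phase; both levels are run on one set of geometries, from B3LYP-D3(BJ)/def2-SVP; by reaction energy is meant the difference between the reactant and the product, each at its lowest located minimum. At M06-2X/def2-TZVP this step's reaction energy is -0.1 kcal/mol; at ωB97M-V/def2-TZVP it is 0.4 kcal/mol; that is a shift of +0.5 kcal/mol; so the reaction energy changes sign with the level. Among the 106 steps counted for this class, the median shift is +1.4 kcal/mol and eight of ten fall between +0.6 kcal/mol and +2.1 kcal/mol; this step is among those counted and lies under that span. With a further step of this class in hand, the class's rule gives that step's reaction energy at ωB97M-V/def2-TZVP as the one at M06-2X/def2-TZVP plus 1.4 kcal/mol; 0.8 kcal/mol is the margin (how far that span reaches from its median); that margin is on the change of level alone; in this class the margin exceeds half of the median shift (0.8 kcal/mol against 1.4 kcal/mol): eight of ten counted steps shift the same way, by anything from +0.6 kcal/mol to +2.1 kcal/mol, so the rule gives the direction rather than the size. Applied to this step, the rule turns -0.1 kcal/mol into 1.3 kcal/mol (plus 1.4 kcal/mol); the calculation at ωB97M-V/def2-TZVP has 0.4 kcal/mol, a gap of 0.9 kcal/mol, outside the margin; taken over unchanged, the value at M06-2X/def2-TZVP would lie 0.5 kcal/mol from the one at ωB97M-V/def2-TZVP: closer than the rule's estimate.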